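How high is the barrier of this step, when one saddle point can be quoted as so many different numbers?

Let us begin with the drawing: `N#Cc1cccc([C:2]#[N+:5][O-:9])c1.C/[CH:7]=[CH:8]/C=O>>C[C@H:7]1[C:2](c2cccc(C#N)c2)=[N:5][O:9][C@@H:8]1C=O`. On the left, C2 carries a benzene ring, and that ring has a cyano group in the meta position. C2 is also triply bonded to N5, which has a formal positive charge and carries O9 with a formal negative charge. On the partner, C7 carries a methyl group and C8 carries the aldehyde group, with a double bond between them. Two bonds must form, C2-C7 and O9-C8, and C7-C8 drops to a single bond. The product holds a ring of five atoms: C7, C2, N5, O9 and C8.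

As drawn, from left to right, this step is a 1,3-dipolar cycloaddition of a nitrile oxide to an alkene.

The forecaster reasoned that the cyano group should make the dipole a weaker nucleophile and raise the barrier somewhat. The methyl group on C7 and the loss of the aldehyde's conjugation were each expected to cost something. The forecaster thought that conjugation of the aryl ring with the new carbon-nitrogen double bond would partly offset that loss. The forecaster reasoned that two sigma bonds would replace weaker pi bonds and that the step would release energy.

Now we need a number, and first an agreement on what is being counted: energies are given in electronic energy at ωB97M-V/def2-TZVP//B3LYP-D3(BJ)/def2-SVP in the gas phase and a barrier is counted from the separated molecules, unless something else is named. For this saddle point the calculation gives a barrier that comes to 13.3 kcal/mol above the separated molecules, in electronic energy at ωB97M-V/def2-TZVP//B3LYP-D3(BJ)/def2-SVP in the gas phase. The blind forecast of 13.0 kcal/mol for the barrier in electronic energy above the separated molecules at ωB97M-V/def2-TZVP//B3LYP-D3(BJ)/def2-SVP in the gas phase was 0.3 kcal/mol too low, which counts as a hit.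

That figure is bare electronic energy, and the next question is what the other kinds of energy make of the same saddle point. Zero-point energy is the vibrational energy that a molecule keeps even at absolute zero. With that term included, the step has a barrier that comes to 14.3 kcal/mol above the separated molecules, in electronic energy with zero-point energy at ωB97M-V/def2-TZVP//B3LYP-D3(BJ)/def2-SVP in the gas phase. Enthalpy comes next, with a barrier that comes to 13.8 kcal/mol above the separated molecules, in enthalpy at ωB97M-V/def2-TZVP//B3LYP-D3(BJ)/def2-SVP in the gas phase. Free energy is the next kind along, with a barrier that comes to 27.3 kcal/mol above the separated molecules, in free energy (harmonic, 1 atm) at ωB97M-V/def2-TZVP//B3LYP-D3(BJ)/def2-SVP in the gas phase. The low modes can then be treated apart, which gives a barrier that comes to 28.1 kcal/mol above the separated molecules, in free energy (low modes after Grimme, 1 atm) at ωB97M-V/def2-TZVP//B3LYP-D3(BJ)/def2-SVP in the gas phase. Turning to the standard state, the harmonic treatment brings a barrier that comes to 25.4 kcal/mol above the separated molecules, in free energy (harmonic, 1 M) at ωB97M-V/def2-TZVP//B3LYP-D3(BJ)/def2-SVP in the gas phase. The low-mode treatment at that standard state brings a barrier that comes to 26.2 kcal/mol above the separated molecules, in free energy (low modes after Grimme, 1 M) at ωB97M-V/def2-TZVP//B3LYP-D3(BJ)/def2-SVP in the gas phase.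

The other thing to vary is the level of theory. Side by side, with the saddle point and the minima on both sides kept as optimised at B3LYP-D3(BJ)/def2-SVP, the barrier in electronic energy above the separated molecules in the gas phase comes to 7.9 kcal/mol at B3LYP-D3(BJ)/def2-SVP, 12.0 kcal/mol at M06-2X/6-31G(d), 8.2 kcal/mol at PBE0-D3(BJ)/def2-SVP, 15.5 kcal/mol at ωB97X-D/def2-TZVP and 13.3 kcal/mol at ωB97M-V/def2-TZVP. Take the shifts one at a time, starting from the level of the geometry itself. For the first method, going from B3LYP-D3(BJ)/def2-SVP to M06-2X/6-31G(d)//B3LYP-D3(BJ)/def2-SVP, in electronic energy in the gas phase, raises the barrier, counted from the separated molecules, by 4.1 kcal/mol. For the second, going from B3LYP-D3(BJ)/def2-SVP to PBE0-D3(BJ)/def2-SVP//B3LYP-D3(BJ)/def2-SVP, in electronic energy in the gas phase, moves the barrier, counted from the separated molecules, by 0.3 kcal/mol: the two values count as about the same. For the third, going from B3LYP-D3(BJ)/def2-SVP to ωB97X-D/def2-TZVP//B3LYP-D3(BJ)/def2-SVP, in electronic energy in the gas phase, raises the barrier, counted from the separated molecules, by 7.6 kcal/mol.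

Last, let us see where the step leads. The path ends with a reaction energy that comes to -40.8 kcal/mol between the minima at the two ends of the path, in electronic energy at ωB97M-V/def2-TZVP//B3LYP-D3(BJ)/def2-SVP in the gas phase. The same path also carries a reaction energy that comes to -30.1 kcal/mol between the minima at the two ends of the path, in electronic energy at B3LYP-D3(BJ)/def2-SVP in the gas phase. The two sides show a reaction energy that comes to -46.4 kcal/mol between the separate, relaxed molecules of the two sides, in electronic energy at ωB97M-V/def2-TZVP//B3LYP-D3(BJ)/def2-SVP in the gas phase. The blind forecast of -42.0 kcal/mol for the reaction energy in electronic energy between the separate, relaxed molecules of the two sides at ωB97M-V/def2-TZVP//B3LYP-D3(BJ)/def2-SVP in the gas phase was 4.4 kcal/mol too high.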